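Read as drawn, the diene `[CH2:9]=[CH:4]/[CH:5]=[CH:6]/Br` carries a bromine on C6, one end of its four-carbon chain, while the other end, C9, is an unsubstituted methylene. In the quinone `O=C1C=CC(=O)[C:1](Cl)=[CH:3]1` the reacting double bond C3-C1 lies between the two carbonyl groups of the ring; C1 bears a chlorine and C3 a hydrogen. Two bonds form, C9-C3 and C6-C1, and the reacting atoms make a ring of six atoms at the endo transition state. Within the diene, C9-C4 and C5-C6 each drop to a single bond, C4-C5 rises to a double bond, and C3-C1 drops to a single bond. In the product `O=C1C=CC(=O)[C@@:1]2(Cl)[C@@H:6](Br)[CH:5]=[CH:4][CH2:9][C@@H:3]12` bromine and chlorine stand on neighbouring carbons, and C1 has four substituents other than hydrogen.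

The forecaster reasoned that two carbonyl groups and a chlorine would pull electron density from the quinone's double bond, so that the barrier should lie below that of an unactivated cycloaddition. It thought that the bromine would neither help nor hurt much electronically. Some extra cost was expected for the bond to the chlorine-bearing carbon. For the reaction energy, the forecaster argued that trading two pi bonds for two sigma bonds should release much energy, but that lost conjugation and adjacent halogens would take back part of the gain.

A convention is needed ahead of any energy: what follows is electronic energy at ωB97M-V/def2-TZVP on geometries from B3LYP-D3(BJ)/def2-SVP in the gas phase wherever nothing else is named, with each barrier counted from the separated molecules. For this saddle point the calculation gives a barrier of 14.4 kcal/mol in electronic energy above the separated molecules at ωB97M-V/def2-TZVP//B3LYP-D3(BJ)/def2-SVP in the gas phase. The blind forecast of 14.0 kcal/mol for the barrier in electronic energy above the separated molecules at ωB97M-V/def2-TZVP//B3LYP-D3(BJ)/def2-SVP in the gas phase came out 0.4 kcal/mol too low, which counts as a hit. The adduct comes out with a -42.7 kcal/mol reaction energy in electronic energy between the separate, relaxed molecules of the two sides at ωB97M-V/def2-TZVP//B3LYP-D3(BJ)/def2-SVP in the gas phase. On the energy of the adduct, the blind forecast of -30.0 kcal/mol for the reaction energy in electronic energy between the separate, relaxed molecules of the two sides at ωB97M-V/def2-TZVP//B3LYP-D3(BJ)/def2-SVP in the gas phase came out 12.7 kcal/mol too high.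

The same saddle point carries other numbers when only the level is changed: the barrier in electronic energy above the separated molecules in the gas phase, always with the saddle point and the minima on both sides as optimised at B3LYP-D3(BJ)/def2-SVP, comes to 6.1 kcal/mol at B3LYP-D3(BJ)/def2-SVP, 20.8 kcal/mol at B3LYP/6-31G(d), 3.8 kcal/mol at PBE0-D3(BJ)/def2-SVP, 7.6 kcal/mol at PBE0-D3(BJ)/def2-TZVP and 14.4 kcal/mol at ωB97M-V/def2-TZVP. Each can be set against the geometry's own level. For the first, in electronic energy in the gas phase, the change from B3LYP-D3(BJ)/def2-SVP to B3LYP/6-31G(d)//B3LYP-D3(BJ)/def2-SVP raises the barrier, counted from the separated molecules, by 14.7 kcal/mol. Keeping the basis and exchanging the functional, in electronic energy in the gas phase, the change from B3LYP-D3(BJ)/def2-SVP to PBE0-D3(BJ)/def2-SVP//B3LYP-D3(BJ)/def2-SVP lowers the barrier, counted from the separated molecules, by 2.3 kcal/mol. Finally, in electronic energy in the gas phase, the change from B3LYP-D3(BJ)/def2-SVP to PBE0-D3(BJ)/def2-TZVP//B3LYP-D3(BJ)/def2-SVP raises the barrier, counted from the separated molecules, by 1.5 kcal/mol.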